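A: How high is the barrier of this step?

B: Let us begin with the drawing and come back to your question at the end. `[CuH:4]<-1<-2(<-[CH:2]([C@@H]3N(c4c(cc(Cl)cc4)C(C3)=O)C(OC)=O)=[CH2:3]1)<-[P](C)(C)CCC[P]2(C)C>>[Cu:4]<-1(<-[P](CCC[P]1(C)C)(C)C)[CH2:3][CH2:2][C@@H]1N(c2ccc(cc2C(=O)C1)Cl)C(=O)OC`

A: What sits on the metal?

B: At the start Cu4 holds bis(dimethylphosphino)propane. Its phosphorus atoms and Cu4 close a six-membered chelate ring, and each phosphorus carries methyl groups. Cu4 also holds H4 as a hydride and has the terminal alkene C2-C3 bound side-on.

A: Now the organic part.

B: C3 is the terminal methylene carbon. C2 is bonded to a stereogenic ring carbon, and that carbon belongs to a six-membered ring holding a nitrogen and a ketone. This ring is fused to a benzene ring bearing chlorine, and the nitrogen carries a methoxycarbonyl group. The drawn configuration at the ring carbon stays the same from start to end.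

A: What happens to the metal and the alkene?

B: What happens here is an insertion of an alkene into a copper-hydrogen bond that leaves copper on the end carbon. By the drawing, C2-H4 forms while Cu4-H4 and Cu4-C2 break.

A: Did the calculation pick the carbon that takes the hydrogen?

B: The drawing fixed the direction of addition, the calculation did not find it, and the direction that puts Cu4 on C2 is not told here.

A: And the ketone on the ring, did it get a turn?

B: No other reactive group of the molecule was tested.

A: Where does the starting complex come from?

B: This is one step of the cycle, from a complex treated as already formed.

A: Which spin state applies?

B: All three points were calculated with paired spins, as a singlet. Now for the method behind the shapes and energies. Both energies and geometries were taken from a neural network potential, OrbMol v2; the potential was trained to reproduce ωB97M-V/def2-TZVPD, and geometries and energies carry a correction from a small network, which learned at that level from related steps but from none that leave copper on the end carbon.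

A: What do the bonds around H4 do on the way up?

B: Cu4-H4 goes from 1.59 Å in the starting form to 1.62 Å at the top of the barrier. C2-H4 is 1.65 Å at the top of the barrier.

A: And the bonds to the carbons?

B: In the starting form Cu4-C2 is 2.14 Å, at the top of the barrier 2.11 Å. In the starting form C2-C3 is 1.36 Å, at the top of the barrier 1.42 Å.

A: What about the final form?

B: Bond lengths at the end are left out, as too few were checked.

A: Back to the barrier, then. How high is it?

B: Barriers count from the first minimum, as gas-phase electronic energy. The step has a barrier of 7.9 kcal/mol. The barrier is that of a single initial conformer. The electronic energies include no zero-point energy, and a hydrogen moves in this step.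

A: Where does the step end up?

B: Counted from the start, the final form is 18.2 kcal/mol lower. The same profile gives 26.1 kcal/mol for the reverse step.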